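`C/[N:4]=[C:9](\C)[O:6][c:1]1ccccc1`

Notes to self on one step: the bond to make is C1-N4, the bond to break is C1-O6, and the structures are `C/[N:4]=[C:9](\C)[O:6][c:1]1ccccc1>>C[N:4]([C:9](C)=[O:6])[c:1]1ccccc1`. The step drawn here, read from left to right, is a Chapman rearrangement.

Left side first. The reactant is a neutral aryl imidate, and nothing on either side carries a formal charge. The aryl part is a phenyl ring of six carbons. Its carbon C1 is joined to O6, and the other ring carbons each bear a hydrogen. O6 has two neighbours, C1 and C9. C9 is the imidate carbon: it bears a methyl group, a single bond to O6 and a double bond to N4. N4 has two neighbours as drawn, C9 and its own methyl group. Read along the chain, the atoms run C1, O6, C9, N4. The two ends of that chain are the atoms that have to be joined.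

Now the changes. C1-O6 breaks and C1-N4 forms, so the phenyl ring changes its partner from oxygen to nitrogen. C1 keeps its two ring neighbours, and its one bond outside the ring is the bond that changes partner. In the same step, O6-C9 rises to a double bond and C9-N4 drops to a single bond. Neither methyl group is touched: one stays on C9, the other stays on N4. No hydrogen changes its atom, and no atom joins or leaves, so the two sides are isomers of one another.

The product is an amide. New in it are the C1-N4 bond and the carbonyl group O6-C9: N4 now bears three carbons, namely C1, C9 and its methyl group, and O6 is bound to C9 alone.

In this class one molecule passes through the saddle point; level, geometries and harmonic frequencies: B3LYP-D3(BJ)/def2-SVP; an ideal gas, 298.15 K, 1 atm; barriers count from the reactant at its lowest located minimum. A Gibbs free energy of activation adds to the electronic barrier the changes in zero-point energy, thermal enthalpy and, times minus the temperature, entropy. A correction of -0.8 kcal/mol leads from 40.8 kcal/mol in electronic energy to 40.0 kcal/mol in free energy. 127 reactions of the class are counted: their median correction is -1.0 kcal/mol, and four of five run from -1.7 kcal/mol to -0.5 kcal/mol; here it lies inside that range. What to try on a further reaction of the class: take off 1.0 kcal/mol, allow a margin of 0.7 kcal/mol; at least four cases in five stayed inside that. Here: 39.8 kcal/mol with the median correction, 40.0 kcal/mol by the calculation: 0.2 kcal/mol apart, inside the margin.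

How often such an estimate holds was counted on some computed cases of the class; for further cases it may hold less often.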